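Which bonds have to be made and broken in `C[C:8]#[N+:7][CH-:5]/[C:3](C1CCCC1)=[N:1]/C>>C[c:8]1[n:7][cH:5][c:3](C2CCCC2)[n:1]1C`, and what stands on each side of the step?

The step drawn here, read from left to right, is a ring closure of a C-imidoyl nitrile ylide to an imidazole.

One bond has to be made, C8-N1, and the drawing marks none as broken outright. On the left stands an open chain of five reacting atoms, in the sequence C8, N7, C5, C3, N1. The molecule is neutral overall and carries two formal charges: plus on N7 and minus on C5. C8-N7 is drawn as a triple bond, C5-C3 as a single bond and C3-N1 as a double bond. C8 carries a methyl group, C5 one hydrogen, C3 a cyclopentyl group and N1 a second methyl group. On the right stands a neutral five-membered ring of the same five atoms, with both formal charges gone. The new bond C8-N1 closes this ring by joining the two ends of the chain. Written with its double bonds placed in the ring, the product has C5-C3 as a double bond, and C3-N1 drops to a single bond. No triple bond stands on the right. N1 has three carbon neighbours on the right: C3, C8 and its methyl carbon.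

A reaction energy is the difference between the reactant and the product, each at its lowest located minimum; all energies are electronic energies in the gas phase; one set of geometries, optimised at B3LYP-D3(BJ)/def2-SVP, serves both levels.

This step's reaction energy is -61.1 kcal/mol at B3LYP/def2-SVP and -63.3 kcal/mol at B3LYP-D3(BJ)/def2-SVP: the reaction energy shifts by -2.2 kcal/mol.

Over 43 counted steps of this class, the median shift is -2.1 kcal/mol and eight of ten fall between -2.8 kcal/mol and -0.8 kcal/mol; this step, one of those counted, lies inside that span.

With a further step of this class in hand, its reaction energy at B3LYP/def2-SVP less 2.1 kcal/mol stands for the one at B3LYP-D3(BJ)/def2-SVP; the margin is 1.3 kcal/mol, as far as that span reaches from the median; the margin is on the shift between the two levels alone, not on how accurate either level is.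

This step by the rule: -61.1 kcal/mol less 2.1 kcal/mol comes to -63.2 kcal/mol; the value computed at B3LYP-D3(BJ)/def2-SVP is -63.3 kcal/mol; the difference, 0.1 kcal/mol, is inside the margin.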